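`COC(=O)[C:9]1=[C:4](C=O)[C@@H:7]2O[C@H:6]1[CH:8]=[CH:5]2`

What becomes of the bonds C7-C4 and C6-C9 in this reaction: `COC(=O)[C:9]1=[C:4](C=O)[C@@H:7]2O[C@H:6]1[CH:8]=[CH:5]2>>COC(=O)[C:9]#[C:4]C=O.o1[cH:7][cH:5][cH:8][cH:6]1`?

As drawn, from left to right, this step is a retro-Diels-Alder loss of an alkyne from a 7-oxanorbornadiene to a furan.

Both of those bonds break. They are the two single bonds that tie C4 and C9 to C7 and C6, and no bond between a new pair of atoms replaces them. Let us look at the reactant, `COC(=O)[C:9]1=[C:4](C=O)[C@H:7]2[CH:5]=[CH:8][C@@H:6]1O2`, to see what they hold together. Its six-membered carbon ring consists of C9, C4, C7, C5, C8 and C6, and one oxygen bridges C7 and C6. The ring has two double bonds, C9-C4 and C5-C8. C4 carries a formyl group and C9 carries a methyl ester group, while C7 and C6 each carry one hydrogen, as do C5 and C8. On the product side there are two separate molecules. One is the alkyne `COC(=O)[C:9]#[C:4]C=O`, in which C9-C4 is a triple bond with the ester group at one end and the formyl group at the other. The other is the furan `[cH:8]1[cH:5][cH:7]o[cH:6]1`, a five-membered ring of that oxygen with C7, C5, C8 and C6. In it, C7-C5 rises to a double bond, C8-C6 rises to a double bond, and C5-C8 drops to a single bond.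

Electronic energies in the gas phase are used throughout; only the level of the energy changes: the geometries are those of B3LYP-D3(BJ)/def2-SVP; by reaction energy is meant the difference between the separate, relaxed molecules of the two sides. At B3LYP-D3(BJ)/def2-SVP this step's reaction energy is 24.2 kcal/mol; at B3LYP-D3(BJ)/def2-TZVP it is 18.8 kcal/mol: the reaction energy shifts by -5.4 kcal/mol. For this class (242 counted steps), the median shift is -4.5 kcal/mol and eight of ten fall between -6.1 kcal/mol and -3.8 kcal/mol; this step is among those counted and lies inside that span. For a further step in this class, the class's rule gives its reaction energy at B3LYP-D3(BJ)/def2-TZVP as the one at B3LYP-D3(BJ)/def2-SVP less 4.5 kcal/mol, allowing 1.6 kcal/mol (how far the span above reaches from its median); the margin is on the shift between the two levels alone, not on how accurate either level is. For this step the rule yields 24.2 kcal/mol less 4.5 kcal/mol, that is 19.7 kcal/mol; the calculation at B3LYP-D3(BJ)/def2-TZVP has 18.8 kcal/mol; the difference, 0.9 kcal/mol, is inside the margin. With the geometries unchanged, a better level, ωB97M-V/def2-TZVP, gives this step a reaction energy of +26.1 kcal/mol.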